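Notes to self on this double hydrogen shift. The forecaster pictured two hydrogens travelling in one cyclic motion through a ring of six atoms. Partner A is `CO[CH2:8][NH2:9]`, which bears H8, H9, C8 and N9, and partner B is `C[C:7](=[O:2])O`, which bears O2 and C7. As drawn, C8 carries the methoxy oxygen, N9 and H8, and N9 carries H9. C7 carries a methyl group, a hydroxyl group and the double bond to O2. H8 has to go from C8 to C7, and H9 from N9 to O2. So C7-H8 and O2-H9 form, H8-C8 and H9-N9 break, C8-N9 rises to a double bond and C7-O2 drops to a single bond.

The forecaster reasoned that H8 would leave C8 in a hydride-like way, with the methoxy oxygen and N9 pushing electron density onto C8. To the forecaster the weak point was partner B. It reasoned that the hydroxyl lone pair should make that carbonyl a poor hydride acceptor, and that turning C7 tetrahedral would throw this stabilisation away. The forecaster expected the new carbon-nitrogen double bond to help, but it judged that help too weak to pay for the loss. It concluded that the step should cost energy overall, which would place the transition state late, with both hydrogens closer to their destinations than to their origins. The forecaster argued that the missing catalyst and the stabilised carbonyl should push the barrier up, and that the cost of the step should raise it further. The forecaster reasoned that H8-C8 would be the most stretched bond of the transfer, and that H9-N9 should stretch less in the easier proton transfer from nitrogen to oxygen.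

Now the calculation. What follows is electronic energy at M06-2X/def2-TZVP on geometries from B3LYP-D3(BJ)/def2-SVP in the gas phase wherever nothing else is named, with each barrier counted from the separated molecules. The two ends of the step come with a reaction energy in electronic energy between the separate, relaxed molecules of the two sides at M06-2X/def2-TZVP//B3LYP-D3(BJ)/def2-SVP in the gas phase that comes to 12.8 kcal/mol. Next, the frontier orbitals of the separate partners: the gap from the HOMO of partner B to the LUMO of partner A at B3LYP-D3(BJ)/def2-SVP, 9.0 eV, is larger than the gap from the HOMO of partner A to the LUMO of partner B at B3LYP-D3(BJ)/def2-SVP, 6.9 eV.

What does it cost to bring the partners into shape? The electronic distortion energy of partner A at B3LYP-D3(BJ)/def2-SVP in the gas phase, 53.1 kcal/mol, is larger than that of partner B, 27.0 kcal/mol. Once they are in place, the pair has an electronic interaction energy of -44.3 kcal/mol between the two distorted partners at the transition state at B3LYP-D3(BJ)/def2-SVP in the gas phase. The 53.1 kcal/mol of electronic energy to distort partner A, the 27.0 kcal/mol of electronic energy to distort partner B and the electronic interaction energy of -44.3 kcal/mol between them add up to the barrier of 35.8 kcal/mol in electronic energy above the separated molecules at B3LYP-D3(BJ)/def2-SVP in the gas phase. For the step as a whole, the calculation arrives at a barrier in electronic energy above the separated molecules at M06-2X/def2-TZVP//B3LYP-D3(BJ)/def2-SVP in the gas phase that comes to 43.9 kcal/mol. The blind forecast of 38.0 kcal/mol for the barrier in electronic energy above the separated molecules at M06-2X/def2-TZVP//B3LYP-D3(BJ)/def2-SVP in the gas phase was 5.9 kcal/mol too low.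

Now the geometry, bond by bond. On the carbon side, the path opens with an H8-C8 distance of 1.11 Å at the reactant end of the path and arrives at an H8-C8 distance of 1.54 Å at the transition state. The forecast of 1.40 Å for H8-C8 was 0.14 Å too short. The nitrogen side opens with an H9-N9 distance of 1.02 Å at the reactant end of the path and arrives at an H9-N9 distance of 1.14 Å at the transition state. The forecast of 1.28 Å for H9-N9 was 0.14 Å too long. At the receiving atoms, the saddle point has a C7-H8 distance of 1.26 Å and an O2-H9 distance of 1.40 Å. For comparison, the path ends with a C7-H8 distance of 1.11 Å at the product end of the path and an O2-H9 distance of 0.99 Å.

How far has each bond come? Bond orders are Wiberg bond orders in the IAO basis and charges are IAO charges, at B3LYP-D3(BJ)/def2-SVP. The bond order of H8-C8 at the transition state, 0.31, is smaller than that of H9-N9, 0.62. The bond order of O2-H9 at the transition state, 0.28, is smaller than that of C7-H8, 0.59. The other two bonds of the ring show C8-N9 with a bond order of 1.34 at the transition state and C7-O2 with a bond order of 1.28.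

Charges, atom by atom. The travelling hydrogen runs from H8 with a charge of 0.12 e at the reactant end of the path to H8 with a charge of 0.05 e at the transition state. The carbon it comes from runs from C8 with a charge of 0.07 e at the reactant end of the path to C8 with a charge of 0.22 e at the transition state. The carbon it goes to runs from C7 with a charge of 0.54 e at the reactant end of the path to C7 with a charge of 0.39 e at the transition state.

Last question: where does the saddle point stand on the path? Across the whole step, the path runs in one stage. H8-C8 stands at 67% of its change in bond order at the transition state, and C7-H8 stands at 64% of its change in bond order. H9-N9 stands at 35% of its change in bond order, and O2-H9 stands at 34% of its change in bond order. The four forming and breaking bonds have made 50% of their change in bond order on average. The blind forecast that the transition state would be late does not hold: the saddle point is central.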